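`CCC[CH2:7]/[CH:3]=[CH:2]\[CH:8]=[CH2:5]`

Notes to self on what "the barrier" of this hydrogen shift means. Bonds to track: H7-C7 breaks and H7-C5 forms. The starting diene is `CCC[CH2:7]/[CH:3]=[CH:2]\[CH:8]=[CH2:5]`, the product `CCC/[CH:7]=[CH:3]\[CH:2]=[CH:8]/[CH3:5]`. In the drawn structures C7-C3 rises to a double bond and C3-C2 drops to a single bond. Likewise C2-C8 rises to a double bond and C8-C5 drops to a single bond. H7 leaves the carbon next to the propyl chain and ends up on the former methylene end, which becomes a methyl group. One molecule in, one molecule out, one saddle point.

Open questions: how high is that saddle point, and how does the number depend on the kind of energy quoted?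

Convention, stated once: unless something else is named, an energy here is an electronic energy at ωB97M-V/def2-TZVP on geometries from B3LYP-D3(BJ)/def2-SVP in the gas phase, and a barrier is counted from the reactant at its lowest located minimum.

For the bare starting value, the calculation gives a barrier in electronic energy above the reactant at its lowest located minimum at ωB97M-V/def2-TZVP//B3LYP-D3(BJ)/def2-SVP in the gas phase that comes to 40.2 kcal/mol.

Now walk through the kinds of energy. With vibrations included at their ground level, going from electronic energy to electronic energy with zero-point energy at B3LYP-D3(BJ)/def2-SVP in the gas phase lowers the barrier, counted from the reactant at its lowest located minimum, by 3.0 kcal/mol. That leaves a barrier in electronic energy with zero-point energy above the reactant at its lowest located minimum at ωB97M-V/def2-TZVP//B3LYP-D3(BJ)/def2-SVP in the gas phase that comes to 37.3 kcal/mol.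

Thermal terms come next, and the computed result is a barrier in enthalpy above the reactant at its lowest located minimum at ωB97M-V/def2-TZVP//B3LYP-D3(BJ)/def2-SVP in the gas phase that comes to 36.6 kcal/mol.

Then the free energy. Here going from electronic energy to free energy (harmonic, 1 atm) at B3LYP-D3(BJ)/def2-SVP in the gas phase lowers the barrier, counted from the reactant at its lowest located minimum, by 1.8 kcal/mol. The saddle point then stands at a barrier in free energy (harmonic, 1 atm) above the reactant at its lowest located minimum at ωB97M-V/def2-TZVP//B3LYP-D3(BJ)/def2-SVP in the gas phase that comes to 38.5 kcal/mol.

What about the soft vibrations of the chain? Reminder on the Grimme treatment: the entropy of every vibration is interpolated between the harmonic oscillator and the free rotor, leaning toward the rotor as the vibration gets softer, while zero-point energy and enthalpy stay harmonic. With this treatment I get a barrier in free energy (low modes after Grimme, 1 atm) above the reactant at its lowest located minimum at ωB97M-V/def2-TZVP//B3LYP-D3(BJ)/def2-SVP in the gas phase that comes to 38.0 kcal/mol.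

Last item is the standard state. What does the change of standard state do to a step with one molecule on each side? In the harmonic treatment the answer is a barrier in free energy (harmonic, 1 M) above the reactant at its lowest located minimum at ωB97M-V/def2-TZVP//B3LYP-D3(BJ)/def2-SVP in the gas phase that comes to 38.5 kcal/mol.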